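`[H]/N=[CH:2]\[CH2:7][C:9](C(O)O)=[O:5]`

Two bonds carry this rearrangement: C2-O5 forms and C2-C7 breaks. In the reactant `[H]/N=[CH:2]\[CH2:7][C:9](C(O)O)=[O:5]` the imine carbon C2 is attached to the methylene carbon C7, which in turn is attached to the carbonyl carbon C9; O5 is the carbonyl oxygen on C9. In the product `[H]/N=[CH:2]\[O:5][C:9](C(O)O)=[CH2:7]` the imine carbon is attached to O5, and C7 has become a terminal methylene group. The drawn structures also show the accompanying changes. C9-C7 rises to a double bond. C9-O5 drops to a single bond. The imine carbon thus migrates from carbon to oxygen across the C9 centre, and the dihydroxymethyl group on C9 takes no part in the bond changes. At the saddle point the reacting atoms C2, C7, C9 and O5 form a ring of four atoms.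

The saddle point and the minima on both sides of it were optimised at B3LYP-D3(BJ)/def2-SVP in the gas phase. Each further level enters as a single point on those structures. What a review of this case can show is limited to these three levels and this one saddle point. Two questions are open. How high is the barrier of the migration? By how much does that number differ when the level is changed?

As to conventions, what follows is electronic energy at B3LYP-D3(BJ)/def2-SVP in the gas phase wherever nothing else is named, with each barrier counted from the minimum at the reactant end of the path. For the step itself the optimised structures yield a barrier in electronic energy above the minimum at the reactant end of the path at B3LYP-D3(BJ)/def2-SVP in the gas phase that comes to 65.2 kcal/mol. Between its end points the path has a reaction energy in electronic energy between the minima at the two ends of the path at B3LYP-D3(BJ)/def2-SVP in the gas phase that comes to 12.2 kcal/mol.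

The next level to consider shares its basis set with that of the geometry. The single points there give a barrier in electronic energy above the minimum at the reactant end of the path at B3LYP/def2-SVP//B3LYP-D3(BJ)/def2-SVP in the gas phase that comes to 65.1 kcal/mol. Beside it stands a reaction energy in electronic energy between the minima at the two ends of the path at B3LYP/def2-SVP//B3LYP-D3(BJ)/def2-SVP in the gas phase that comes to 11.5 kcal/mol. Set against the geometry's own level, in electronic energy in the gas phase, the change from B3LYP-D3(BJ)/def2-SVP to B3LYP/def2-SVP//B3LYP-D3(BJ)/def2-SVP moves the barrier, counted from the minimum at the reactant end of the path, by 0.0 kcal/mol, which counts as about the same.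

The third level has its own name in both parts. Here the calculation finds a barrier in electronic energy above the minimum at the reactant end of the path at M06-2X/def2-TZVP//B3LYP-D3(BJ)/def2-SVP in the gas phase that comes to 68.5 kcal/mol. The corresponding end-to-end quantity is a reaction energy in electronic energy between the minima at the two ends of the path at M06-2X/def2-TZVP//B3LYP-D3(BJ)/def2-SVP in the gas phase that comes to 9.9 kcal/mol. For the comparison with the geometry's own level, in electronic energy in the gas phase, the change from B3LYP-D3(BJ)/def2-SVP to M06-2X/def2-TZVP//B3LYP-D3(BJ)/def2-SVP raises the barrier, counted from the minimum at the reactant end of the path, by 3.4 kcal/mol.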